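`Clc1ccc(/[CH:9]=[S+:3]/[O-:8])cc1.FC(F)(F)[C:6]#[CH:7]>>FC(F)(F)[C:6]1=[CH:7][O:8][S:3][C@@H:9]1c1ccc(Cl)cc1`

`Clc1ccc(/[CH:9]=[S+:3]/[O-:8])cc1.C1CC1[C:6]#[CH:7]>>Clc1ccc([C@@H:9]2[S:3][O:8][CH:7]=[C:6]2C2CC2)cc1`

As drawn, from left to right, either reaction is a 1,3-dipolar cycloaddition of a sulfine (a thiocarbonyl oxide) to an alkyne.

The trifluoromethyl member and the cyclopropyl member start from the same sulfine. Its carbon C9 carries one hydrogen and a benzene ring with a chlorine para to C9. C9 is double-bonded to the sulfur S3, and S3 holds the oxygen O8. The drawing puts a plus charge on S3 and a minus charge on O8, and the three atoms C9, S3 and O8 make up the dipole. The partner in each case is a terminal alkyne: C7 is the end carbon and bears hydrogen, while C6 is the inner carbon and bears the substituent.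

Two bonds form in both reactions: C9-C6 and O8-C7. As drawn, no bond breaks. C9-S3 drops to a single bond, and C6-C7 goes from a triple bond to a double bond. The sulfur and the oxygen stay joined, both now uncharged.

The one group that changes is the substituent on C6: a trifluoromethyl group in the trifluoromethyl member, a cyclopropyl group in the cyclopropyl member. It is attached directly to C6, a reacting atom that gains the new bond to C9. The chlorophenyl ring sits on the other reacting carbon, C9, in both members.

Each product is a neutral five-membered ring running C6, C7, O8, S3, C9, with a double bond between C6 and C7. C9 is now a stereocentre, bearing hydrogen, the chlorophenyl ring, S3 and C6.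

At 1.0 kcal/mol or less a gap counts as too close to call; each structure is the one optimised in the gas phase, with the solvent model added by a single-point calculation; the barriers are given in electronic energy, all of them at B3LYP-D3(BJ)/def2-SVP; a barrier means, for both members, the height above the separated molecules.

In the gas phase the calculation gives 4.4 kcal/mol for the trifluoromethyl member and 10.1 kcal/mol for the cyclopropyl member; the trifluoromethyl member's is the lower by 5.7 kcal/mol.

In a conductor-like polarizable continuum model of acetonitrile the barrier is 7.6 kcal/mol for the trifluoromethyl member and 13.5 kcal/mol for the cyclopropyl member; the gap is 5.9 kcal/mol, and the lower barrier is the trifluoromethyl member's.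

With the change of medium the trifluoromethyl member's barrier moves by +3.2 kcal/mol and the cyclopropyl member's by +3.4 kcal/mol; the gap between the two, counted as the cyclopropyl member's barrier less the trifluoromethyl member's, changes from +5.7 kcal/mol to +5.9 kcal/mol, by 0.2 kcal/mol.

For the 562 pairs counted in this class, which 457 reactions make up, a barrier's move has a median size of 3.0 kcal/mol, a gap's move one of 0.4 kcal/mol, and eight of ten gaps move by no more than 1.0 kcal/mol; the order that is called in the gas phase, in 276 pairs, stands in the conductor-like model of acetonitrile in 221, is turned round in 1 and is too close to call in 54; this pair is among those counted.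

With a further pair of the class in view, the gap in the gas phase stands for the gap in the conductor-like model of acetonitrile, give or take 1.0 kcal/mol in eight cases of ten; the barriers themselves move at least twice as far: 3.0 kcal/mol in the median against 0.4 kcal/mol; these numbers are on the change of medium alone, not on how true the continuum model is.

The gap of this pair moves by 0.2 kcal/mol, which lies within the 1.0 kcal/mol that covers eight cases of ten; the order of the two holds, with the trifluoromethyl member the lower in the gas phase as in the conductor-like model of acetonitrile.

How often such an estimate holds was counted on some computed cases of the class; for further cases it may hold less often.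

Oxidised sulfur needs a larger basis than def2-SVP. On the same geometries the more reliable ωB97M-V/def2-TZVP gives gas-phase barriers of 14.4 kcal/mol for the trifluoromethyl member and 20.0 kcal/mol for the cyclopropyl member.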